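Where on the way from two ring-free molecules to a five-membered ring does the transition state of this step lie? The reaction as drawn is `Cl[C:8]#[N+:4][O-:9].CS(=O)(=O)[C:5]#[N:1]>>CS(=O)(=O)[c:5]1[o:9][n:4][c:8](Cl)[n:1]1`. As drawn, from left to right, this step is a 1,3-dipolar cycloaddition of a nitrile oxide to a nitrile. Partner A is `[O-:9][N+:4]#[C:8]Cl`, which bears N4, C8 and O9, and partner B is `CS(=O)(=O)[C:5]#[N:1]`, which bears N1 and C5.

In partner A a chlorine atom sits on C8, C8 is triply bonded to N4, and N4 carries O9, with a formal positive charge on N4 and a formal negative charge on O9. In partner B a methylsulfonyl group sits on C5, and C5 is triply bonded to N1. The product ring runs C5, O9, N4, C8, N1 and back to C5, so two bonds form: C8-N1 joins the chlorine-bearing carbon to the nitrogen of partner B, and O9-C5 joins the oxygen to the sulfonyl-bearing carbon. The triple bonds C8-N4 and N1-C5 drop to double bonds in the ring as drawn. How close are the reacting atoms at the saddle point, how far has each new bond come, and which partner gives electrons?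

The calculation locates a saddle point with a single imaginary frequency of 359i cm-1, and the path runs in one stage. The saddle point shows lengths of 2.12 Å for C8-N1 and 2.22 Å for O9-C5 at the transition state. The ring ends up with C8-N1 measuring 1.37 Å at the product end of the path and O9-C5 measuring 1.34 Å.

Throughout, the bond orders are of Wiberg's kind, in the IAO basis and the charges are IAO charges, at B3LYP-D3(BJ)/def2-SVP. The new bonds stand at C8-N1 with a bond order of 0.26 at the transition state and O9-C5 with a bond order of 0.21. As for progress, C8-N1 has covered 21% of the way to its product bond order, and O9-C5 has covered 18% of the way to its product bond order. C8-N1 and O9-C5 are about equally far along at the transition state. The bonds already present in the partners stand at N4-O9 with a bond order of 1.35 at the transition state, C8-N4 with a bond order of 2.09 and N1-C5 with a bond order of 2.64. On the path as a whole, the transition state is early.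

Which partner gives electrons? In the calculation, partner A has given up 0.04 e of charge at the transition state, and partner B has taken up 0.04 e of charge at the transition state. The frontier orbitals offer two directions of flow, and the gap from the HOMO of partner B to the LUMO of partner A at B3LYP-D3(BJ)/def2-SVP, 8.8 eV, is larger than the gap from the HOMO of partner A to the LUMO of partner B at B3LYP-D3(BJ)/def2-SVP, 5.9 eV.

How high is the climb to this point? Barriers are counted from the complex of the two partners; unless something else is named they are given in electronic energy with zero-point energy, in the gas phase, at ωB97M-V/def2-TZVP//B3LYP-D3(BJ)/def2-SVP. The computed value is a barrier of 13.7 kcal/mol in electronic energy with zero-point energy above the complex of the two partners at ωB97M-V/def2-TZVP//B3LYP-D3(BJ)/def2-SVP in the gas phase.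

What does it cost to bend each partner into shape? Here the electronic distortion energy of partner B at B3LYP-D3(BJ)/def2-SVP in the gas phase, 2.8 kcal/mol, is smaller than that of partner A, 16.0 kcal/mol. The 16.0 kcal/mol of electronic energy to distort partner A, the 2.8 kcal/mol of electronic energy to distort partner B and the electronic interaction energy of -16.1 kcal/mol between them add up to the barrier of 2.7 kcal/mol in electronic energy above the separated molecules at B3LYP-D3(BJ)/def2-SVP in the gas phase.

Where does the step end? The path closes with a reaction energy of -59.3 kcal/mol in electronic energy with zero-point energy between the minima at the two ends of the path at ωB97M-V/def2-TZVP//B3LYP-D3(BJ)/def2-SVP in the gas phase.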